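The reactant `[H]/N=[C:2]1\[O:3][C:4]1(CC)[CH2:8]C` is a three-membered ring made of C2, O3 and C4. C2 carries an exocyclic imine nitrogen that bears one hydrogen. C4 carries two ethyl groups, and the methylene carbon of one of them is C8. O3 bridges the two ring carbons. The product `[H]/N=[C:2](\[C:4](CC)=[O:3])[CH2:8]C` is an open chain in which the imine carbon C2 sits next to a ketone carbon C4, each with one ethyl group.

Setting the two drawings side by side gives the list of changes. C2-O3 breaks, which opens the ring. C8-C4 breaks and C8-C2 forms, so one ethyl group is exchanged between neighbouring carbons. C4-O3 rises to a double bond. The four reacting atoms C2, O3, C4 and C8 make up a ring of four atoms at the saddle point.

What would one expect from the drawings alone? The forecaster reasoned that the ring carbon-oxygen bond should be the easier one to give up. In the forecaster's view the lone pair on the imine nitrogen could stabilise positive character at C2 as the oxygen departs, while O3 would keep its electrons and turn alkoxide-like on C4. The ethyl group was expected to shift toward C2 under a push from that oxygen into the new carbonyl group. The forecaster concluded that the ring bond would be well stretched at the saddle point, and that C8 would be only weakly bound to C2 there. On the barrier, the forecaster argued that opening a small ring should make the stretch cheap, but that moving a plain primary alkyl group to carbon should be demanding.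

The geometry of the saddle point comes next. The calculation gives C8-C4 at 1.87 Å and C2-O3 at 2.31 Å and C8-C2 at 2.21 Å at the transition state. On the ring bond: the forecast of 2.05 Å for C2-O3 came out 0.26 Å too short. On the new carbon-carbon contact: the forecast of 2.25 Å for C8-C2 came out 0.04 Å too long, which counts as a hit.

Lengths of different kinds of bond are awkward to set against each other, and bond orders serve here; charges are IAO charges and bond orders are Wiberg bond orders in the IAO basis, at B3LYP-D3(BJ)/def2-SVP on the data set's geometries. The calculation gives C2-O3 with a bond order of 0.21 at the transition state and C8-C2 with a bond order of 0.29. The bond that the ethyl group gives up appears as C8-C4 with a bond order of 0.50, and the growing carbonyl as C4-O3 with a bond order of 1.40. Put as shares of each bond's change: C2-O3 has made 84% of its change in bond order, C8-C4 has made 50% of its change in bond order, and C8-C2 has made 28% of its change in bond order. On the ring bond and the new bond: the blind forecast that C2-O3 would be further along than C8-C2 at the transition state holds: at the transition state, C8-C2 is less advanced than C2-O3. Averaged over the bonds, the three forming and breaking bonds have made 54% of their change in bond order on average at the transition state, and the transition state is central.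

How is charge spread over the four reacting atoms in this picture? The calculation finds O3 with a charge of -0.60 e at the transition state and C2 with a charge of 0.25 e. The other two atoms appear as C4 with a charge of 0.28 e and C8 with a charge of -0.23 e.

The remaining question is how high this saddle point stands. On conventions: unless something else is named, an energy here is an electronic energy at B3LYP-D3/TZVP in the gas phase, and a barrier is counted from the reactant as the data set optimised it on its own. Bond orders and charges are ours, at B3LYP-D3(BJ)/def2-SVP on the geometries of the RGD1 data set; the energies are that set's own, at B3LYP-D3/TZVP; the set assigned the saddle point to this reaction with a trained classifier, and it reports no path followed from it at a DFT level. The data set lists this step in the opposite direction: the side told here as the reactant is the one that it lists as the product, and the barrier told here is counted from the data set's own energies of the saddle point and of that side. The calculation gives a 45.6 kcal/mol barrier in electronic energy at B3LYP-D3/TZVP in the gas phase (above the reactant as the data set optimised it on its own). On that height: the blind forecast of 28.0 kcal/mol for the barrier in electronic energy at B3LYP-D3/TZVP in the gas phase (above the reactant as the data set optimised it on its own) came out 17.6 kcal/mol too low. The comparison of the two sides comes out as a -22.9 kcal/mol reaction energy in electronic energy at B3LYP-D3/TZVP in the gas phase (between the molecules of the two sides, each as the data set optimised it on its own). For the way back, from the imino ketone to the three-membered ring, the calculation gives a reverse barrier of 68.5 kcal/mol in electronic energy at B3LYP-D3/TZVP in the gas phase (above the product as the data set optimised it on its own).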